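How far along its path from reactants to products does the saddle point of this step lie, and where does that place it among the steps of its class?

In the alkene `[CH2:4]=[C:6](C)[N+](=O)[O-]`, C6 carries a methyl group and a nitro group, and C4 is a methylene end joined to C6 by the double bond. The nitrogen of the nitro group is bonded directly to C6, and as drawn it bears a formal positive charge, while one of its two oxygens bears a formal negative charge. In the peracid `[O:8]=[C:3]([O:5][OH:9])c1c(F)c(F)c(F)c(F)c1F`, a chain of two oxygens hangs on C3: C3 is bonded to O5, O5 to O9, and O9 to H9. C3 also bears a double bond to O8 and a phenyl ring with five fluorine atoms on it. That ring is the only group on C3 outside the reacting atoms.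

The reaction as drawn is `C[C:6]([N+](=O)[O-])=[CH2:4].Fc1c(F)c(F)c([C:3](=[O:8])[O:5][OH:9])c(F)c1F>>C[C@:6]1([N+](=O)[O-])[CH2:4][O:9]1.Fc1c(F)c(F)c([C:3]([OH:8])=[O:5])c(F)c1F`.

As drawn, from left to right, this step is an epoxidation of an alkene by a peracid (the Prilezhaev reaction).

The answer begins with the bonds that this step must change. O9 leaves the peracid and ends up bonded to both carbons of the alkene: C4-O9 forms and C6-O9 forms. O9 gives up both of its bonds in the peracid: O9-O5 breaks and O9-H9 breaks. H9 passes to the other oxygen on C3, where H9-O8 forms. Three bonds thus form and two break, all in the same step.

Three further bonds change their order. C4-C6 drops to a single bond. C3-O8 drops to a single bond, and O5-C3 rises to a double bond, so the two oxygens on C3 exchange roles: O8 is the hydroxyl oxygen of the acid and O5 its carbonyl oxygen. The methyl and nitro groups stay on C6, and the fluorinated ring stays on C3.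

The products are the epoxide `C[C@]1([N+](=O)[O-])CO1`, drawn with a three-membered ring of two carbons and one oxygen, and the acid `O=C(O)c1c(F)c(F)c(F)c(F)c1F`. The path was followed from the saddle point down to both ends, and the changes in these bonds along it give the answer.

At B3LYP-D3(BJ)/def2-SVP in the gas phase: electronic energies, counted from the complex of the two partners; a bond's progress is the share made of its change in Wiberg bond order between the path's two ends.

The barrier comes to 23.6 kcal/mol, the reaction energy to -54.7 kcal/mol.

At the saddle point C4-O9 measures 1.94 Å (bond order 0.39), C6-O9 measures 2.12 Å (bond order 0.27), H9-O8 measures 1.60 Å (bond order 0.17), O9-H9 measures 1.02 Å (bond order 0.70) and O9-O5 measures 1.84 Å (bond order 0.51).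

There the several forming and breaking bonds have come 29% of their way on the mean; in its class, 120 steps computed alike, the median is 28% and eight of ten lie between 23% and 32%: this step lies inside that span.

These steps split at their median reaction energy, -52.6 kcal/mol: the more downhill half has its saddle points at a median of 27%, the other half at 29%: in this class the bonds have come less far at the saddle points of the more downhill steps; this step is of the more downhill half.

Three classes, computed alike and ordered by their median reaction energies, each with that median and, behind it, the median of how far the bonds have come at its saddle points: this step's own class, 120 steps: -52.6 kcal/mol, 28%; 614 steps of the kind a hetero-Diels-Alder reaction of a diene with a heterodienophile: -15.4 kcal/mol, 43%; 509 steps of the kind a Cope rearrangement: -2.0 kcal/mol, 49%.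

On a next step of this step's class allow for 5 points to either side of the class's median: eight of ten or more of its steps lie within that; less far the more downhill that next step is.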